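`COc1cccc([C@@H:6]2[N:4]=[C:9](OC)[CH2:1]2)c1`

The reactant is a four-membered ring of C1, C6, N4 and C9, and what sits on each ring atom can be read off the drawing. C6 carries one hydrogen and an aryl ring with a methoxy group meta to the point of attachment. C9 carries a methoxy group of its own and is joined to N4 by a double bond. C1 is a methylene group that links C9 to C6. N4 carries no substituent beyond its two ring neighbours.

The reaction as drawn is `COc1cccc([C@@H:6]2[N:4]=[C:9](OC)[CH2:1]2)c1>>COc1cccc(/[CH:6]=[N:4]/[C:9](OC)=[CH2:1])c1`. As drawn, from left to right, this step is a four-electron ring opening of a 1-azetine.

Setting the two sides against each other, C1-C6 breaks, and the four-membered ring is gone on the right. C1-C9 rises to a double bond, N4-C6 rises to a double bond, and C9-N4 drops to a single bond. The open chain therefore runs from C6 through N4 and C9 to C1, so that C1 stands as a terminal methylene group on C9. The substituents stay where they stand: the aryl ring and the hydrogen on C6, the methoxy group on C9, both hydrogens on C1. The aryl ring and its methoxy group are drawn alike on both sides.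

Two conventions apply to what comes next. The bond orders are of Wiberg's kind, in the IAO basis. The level is B3LYP-D3(BJ)/def2-SVP in the gas phase and the energies are given in electronic energy, unless something else is named; a barrier is counted from the minimum at the reactant end of the path. The drawing leaves open how high the path goes, where along it the transition state stands, and how far C1-C6 has come there.

The bond to look at is the one drawn as breaking, C1-C6: at 5% of the stretch of the path in which the bonds change the electronic energy at B3LYP-D3(BJ)/def2-SVP in the gas phase is 12.4 kcal/mol above the minimum at the reactant end of the path, with C1-C6 at 1.76 Å (bond order 0.89).

How high is the barrier for the whole step? The calculation gives a barrier in electronic energy above the minimum at the reactant end of the path at B3LYP-D3(BJ)/def2-SVP in the gas phase that comes to 28.3 kcal/mol. Beside it stands a barrier in electronic energy above the minimum at the reactant end of the path at ωB97M-V/def2-TZVP//B3LYP-D3(BJ)/def2-SVP in the gas phase that comes to 33.5 kcal/mol.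

Where does the transition state lie? The transition state comes at 41% of the stretch of the path in which the bonds change. Judged by how far the bond changes have come, the transition state is central. Along the path the bonds change in one stage.

At which point does C1-C6 reach the midpoint of its change? C1-C6 reaches half of its change at 42% of the stretch of the path in which the bonds change.

Once more the bond to look at is C1-C6: at 50% of the stretch of the path in which the bonds change the electronic energy at B3LYP-D3(BJ)/def2-SVP in the gas phase is 27.1 kcal/mol above the minimum at the reactant end of the path, with C1-C6 at 2.24 Å (bond order 0.41). At 50% of that stretch the path is not yet at its end: the energy there lies 29.4 kcal/mol above the minimum at the product end of the path. The step has a -2.3 kcal/mol reaction energy in electronic energy between the minima at the two ends of the path at B3LYP-D3(BJ)/def2-SVP in the gas phase. B3LYP-D3(BJ)/def2-SVP puts this step's reaction energy too low: on the same geometries ωB97M-V/def2-TZVP gives +4.3 kcal/mol. In electronic energy the path therefore ends above its start, not below.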